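`c1coc(-c2cc[c:3]([N:9]=[N+:2]=[N-:5])[n:8]c2)c1`

Let us start at the board with what the drawing gives us. On C3 of the pyridine ring sits the azide group, attached through N9, and right beside C3 stands the ring nitrogen N8. The azide chain runs on through N2, which carries the formal positive charge, to N5, which carries the negative one. A furan ring hangs on the pyridine carbon across the ring from C3.

We write the step out in full: `c1coc(-c2cc[c:3]([N:9]=[N+:2]=[N-:5])[n:8]c2)c1>>c1coc(-c2cc[c:3]3[n:9][n:2][n:5][n:8]3c2)c1`.

As drawn, from left to right, this step is an azide-tetrazole ring closure.

The new bond is N8-N5, and the product carries a new five-membered ring fused to the six-membered ring.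

What does this closure cost? The forecaster reasoned that the barrier came from bending the azide and bringing N5 within bonding distance of N8. It also expected a temporary price for the pyridine ring as C3 became a fused junction. The forecaster judged the furan ring a mild donor that should ease the closure a little. For the overall energy, the forecaster argued that the new nitrogen-nitrogen bond and the new ring should pay for the closure. It expected a partial offset from the fused skeleton and the disturbed pyridine ring. The forecaster concluded that the closed form should lie below the open azide.

Now we turn to the calculation. For everything that comes, energies are given in electronic energy at ωB97M-V/def2-TZVP//B3LYP-D3(BJ)/def2-SVP in the gas phase, unless something else is named, and a barrier is counted from the reactant at its lowest located minimum. The saddle point sits at a 20.2 kcal/mol barrier in electronic energy above the reactant at its lowest located minimum at ωB97M-V/def2-TZVP//B3LYP-D3(BJ)/def2-SVP in the gas phase.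

The blind forecast of 22.0 kcal/mol for the barrier in electronic energy above the reactant at its lowest located minimum at ωB97M-V/def2-TZVP//B3LYP-D3(BJ)/def2-SVP in the gas phase lies 1.8 kcal/mol over the calculated value and counts as a hit.

Let us walk through the kinds of energy on that same saddle point. Next in line stands a 19.7 kcal/mol barrier in electronic energy with zero-point energy above the reactant at its lowest located minimum at ωB97M-V/def2-TZVP//B3LYP-D3(BJ)/def2-SVP in the gas phase. Thermal terms bring us to a 19.0 kcal/mol barrier in enthalpy above the reactant at its lowest located minimum at ωB97M-V/def2-TZVP//B3LYP-D3(BJ)/def2-SVP in the gas phase. Moving on to free energy, we write down a 20.6 kcal/mol barrier in free energy (harmonic, 1 atm) above the reactant at its lowest located minimum at ωB97M-V/def2-TZVP//B3LYP-D3(BJ)/def2-SVP in the gas phase.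

A standard state for a dissolved species is the reference concentration at which its free energy is counted, in place of a reference pressure for a gas. Changing it and treating the low modes differently, we reach a 20.3 kcal/mol barrier in free energy (low modes after Grimme, 1 M) above the reactant at its lowest located minimum at ωB97M-V/def2-TZVP//B3LYP-D3(BJ)/def2-SVP in the gas phase.

Now we hold the geometries still and swap the method. Keeping the structures of the saddle point and of the minima on both sides as B3LYP-D3(BJ)/def2-SVP gave them, the barrier in electronic energy above the reactant at its lowest located minimum in the gas phase is 20.7 kcal/mol at B3LYP-D3(BJ)/def2-SVP, 20.6 kcal/mol at B3LYP-D3(BJ)/def2-TZVP, 21.0 kcal/mol at PBE0-D3(BJ)/def2-SVP, 22.1 kcal/mol at ωB97X-D/def2-SVP and 20.2 kcal/mol at ωB97M-V/def2-TZVP.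

Last come the continuum media. Going from the gas phase to the SMD (solvation model based on density) continuum model of acetonitrile at B3LYP-D3(BJ)/def2-SVP, in electronic energy, lowers the barrier, counted from the reactant at its lowest located minimum, by 2.2 kcal/mol. With the other medium, going from the gas phase to the SMD (solvation model based on density) continuum model of toluene at B3LYP-D3(BJ)/def2-SVP, in electronic energy, lowers the barrier, counted from the reactant at its lowest located minimum, by 1.4 kcal/mol.

That leaves the place where the step leads. The path ends at a reaction energy of -4.6 kcal/mol in electronic energy between the minima at the two ends of the path at ωB97M-V/def2-TZVP//B3LYP-D3(BJ)/def2-SVP in the gas phase. The separated molecules give a reaction energy of -4.5 kcal/mol in electronic energy between the separate, relaxed molecules of the two sides at ωB97M-V/def2-TZVP//B3LYP-D3(BJ)/def2-SVP in the gas phase.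

The blind forecast of -4.0 kcal/mol for the reaction energy in electronic energy between the separate, relaxed molecules of the two sides at ωB97M-V/def2-TZVP//B3LYP-D3(BJ)/def2-SVP in the gas phase lies 0.5 kcal/mol over the calculated value and counts as a hit.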